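A bond forms at the metal and a bond breaks at carbon in the step drawn here.

`[Pd+:4](<-[P:2](C)(C)C)(<-[P:1](C)(C)C)[CH2:6][CH2:5]c1c2c(ccc1)/C(C(=O)N2CCCCCCC(NO)=O)=N/O>>[PdH+:4]<-1(<-[P:2](C)(C)C)(<-[CH2:6]=[CH:5]1c1c2c(ccc1)/C(C(=O)N2CCCCCCC(=O)NO)=N/O)<-[P:1](C)(C)C`

By the drawing, Pd4-H5 forms, and C5-H5 breaks; C5 joins Pd4 as part of the bound alkene. The drawing shows a beta-hydride elimination at cationic palladium. An arrow shows a ligand atom that lends electrons to the metal, and neighbouring carbons with arrows are held side-on as one unit. The origin of both energies and geometries is a neural network potential named OrbMol v2.

Reading the starting drawing outward from the metal, palladium holds a carbon chain through C6, and C6 is bonded to C5. C5 carries a benzene ring, which is fused to a five-membered ring containing a ring amide and an oxime. From the ring nitrogen, a chain of methylene groups runs out to a hydroxamic acid, far from the metal. The ligands of Pd4 at the start include two trimethylphosphine ligands. The complex is a singly charged cation, treated without a counterion.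

The drawing leaves some matters open. Does anything tie H5 to the metal before the new bond appears? At the start H5 and C5 are held by Pd4 in an agostic contact, which the drawing omits. Which atoms stand opposite each other across the metal, and were other arrangements of the ligands examined? At the start C6 stands across Pd4 from P1, at the end the former H5 from P2, and no rearranged form was computed.

The shape at the three points begins with the migrating hydrogen. C5-H5 runs from 1.20 Å before the step to 1.69 Å in the transition structure. At the transition state Pd4-H5 is 1.58 Å, after the step 1.55 Å. The metal keeps its contact with the inner alkene carbon. Pd4-C5 is 2.32 Å before the step and 2.30 Å at the saddle. Attention then turns to the carbon framework of the new alkene. C6-C5 goes from 1.49 Å before the step to 1.41 Å at the saddle point and to 1.37 Å after the step. At the saddle point Pd4-C6 measures 2.15 Å; it is 2.03 Å before the step and 2.30 Å after the step. The phosphorus ligands also take part in the reorganisation around palladium. Pd4-P1 runs from 2.36 Å through 2.30 Å in the transition state to 2.25 Å. Pd4-P2 is 2.34 Å in the transition state, against 2.26 Å before the step and 2.38 Å after the step. The angle P1-Pd4-H5 is 84° in the transition state and 72° after the step.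

The energies are the last part of the account. OrbMol v2 approximates ωB97M-V/def2-TZVPD, and a small network taught at that level on similar steps corrected the electronic energies. All the energies below carry that correction. Barriers start from the starting minimum, as gas-phase electronic energy. The forward direction carries a barrier of 3.9 kcal/mol. The barrier comes from one initial conformer. The second minimum sits 1.9 kcal/mol above the first. In one direction, forward or back, the barrier lies near the method's error. Zero-point energy is not part of the electronic energies, and a hydrogen moves in this step.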